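Let us put the step on the board and read it slowly: `C/[CH:8]=[CH:2]/[CH:5]=[O:6].CS[C:4](C)=[CH2:7]>>CS[C@:4]1(C)[O:6][CH:5]=[CH:2][C@H:8](C)[CH2:7]1`. The forecaster reasoned that the methylthio group and the methyl on C4 should push electron density onto C7. That would make C7 the nucleophilic end of its double bond, and C8 should be the electrophilic carbon that it attacks. The step drawn here, read from left to right, is a hetero-Diels-Alder reaction of a heterodiene with an alkene. Partner A is `C/[CH:8]=[CH:2]/[CH:5]=[O:6]`, which bears C2, C5, O6 and C8, and partner B is `[CH2:7]=[C:4](C)SC`, which bears C4 and C7.

Let us now read the drawing itself. Two bonds form, C8-C7 and O6-C4, and they close a ring of six atoms: C4, O6, C5, C2, C8 and C7. C5-O6 drops to a single bond, C8-C2 drops to a single bond, and C7-C4 drops to a single bond as well, while C2-C5 rises to a double bond. The ring of the product thus holds one double bond, between C2 and C5. In that ring C4 bears the methylthio group and a methyl, and C8 bears the other methyl.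

The forecaster expected the two new bonds to differ in character. The forecaster reasoned that C8-C7 should carry the driving bonding interaction and most of the charge transfer. O6-C4 should trail because C4 carries a sulfur and a methyl, and the oxygen should close onto it only once the carbon-carbon bond has developed. The forecaster concluded that the saddle point should be early, with the forming ring still loose. The forecaster judged the step somewhat demanding. The barrier should reflect the need to pyramidalize C8.

Now we turn to the calculation, and to geometry. The saddle point in question is the exo one, and its reacting atoms form a ring of six. Endo and exo go by the alkene's methyl group here, and not by its thioether group. Start with the carbon-carbon bond: the optimised structure has C8-C7 at 1.89 Å at the transition state. The forecast of 2.15 Å for C8-C7 came out 0.26 Å too long. For scale, we write down C8-C7 at 1.54 Å at the product end of the path. Now the other forming bond: the saddle point holds O6-C4 at 2.63 Å at the transition state. The forecast of 2.70 Å for O6-C4 came out 0.07 Å too long, which counts as a hit. Beside it on the board goes O6-C4 at 1.44 Å at the product end of the path.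

Lengths alone leave us short of electrons, so we bring in a second measure. The bond orders are of Wiberg's kind, in the IAO basis and the charges are IAO charges, at B3LYP-D3(BJ)/def2-SVP. The bond order of C8-C7 at the transition state, 0.56, is larger than that of O6-C4, 0.11. Within partner A we have a C2-C5 bond order of 1.34 at the transition state, a C8-C2 bond order of 1.31 and a C5-O6 bond order of 1.56. Partner B shows a C7-C4 bond order of 1.37. How far have the forming bonds come? C8-C7 has made 57% of its change in bond order, and O6-C4 has made 13% of its change in bond order. On average the two forming bonds stand at 35% of their change in bond order. The blind forecast that the transition state would be early holds: the saddle point is early. For the pair of forming bonds we note a synchronicity of 0.36 at the transition state. The path runs in one stage, and along the path C8-C7 changes before O6-C4.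

What does the charge do meanwhile? Partner B has given up 0.30 e of charge at the transition state, and partner A has taken up 0.30 e of charge at the transition state. Atom by atom, we write -0.43 e on O6 at the reactant end of the path beside -0.52 e on O6 at the transition state. On the other side of the board goes -0.34 e on C7 at the reactant end of the path beside -0.28 e on C7 at the transition state. Which pair of frontier orbitals stands closer? The gap from the HOMO of partner A to the LUMO of partner B at B3LYP-D3(BJ)/def2-SVP, 7.0 eV, is larger than the gap from the HOMO of partner B to the LUMO of partner A at B3LYP-D3(BJ)/def2-SVP, 4.0 eV.

That leaves the energies. What follows is electronic energy at ωB97X-D/def2-SVP on geometries from B3LYP-D3(BJ)/def2-SVP in the gas phase, with each barrier counted from the separated molecules, wherever nothing else is named. For the whole step the calculation gives a reaction energy of -34.1 kcal/mol between the separate, relaxed molecules of the two sides, in electronic energy at ωB97X-D/def2-SVP//B3LYP-D3(BJ)/def2-SVP in the gas phase. As for the height of the saddle point, one set of structures, the saddle point and the minima on both sides as optimised at B3LYP-D3(BJ)/def2-SVP, gives a barrier in electronic energy above the separated molecules in the gas phase of 9.4 kcal/mol at B3LYP-D3(BJ)/def2-SVP, 10.7 kcal/mol at B3LYP-D3(BJ)/6-31G(d), 15.7 kcal/mol at M06-2X/def2-TZVP, 16.3 kcal/mol at ωB97X-D/6-311+G(d,p) and 13.5 kcal/mol at ωB97X-D/def2-SVP. The blind forecast of 20.0 kcal/mol for the barrier in electronic energy above the separated molecules at ωB97X-D/def2-SVP//B3LYP-D3(BJ)/def2-SVP in the gas phase came out 6.5 kcal/mol too high. On the same geometries the more reliable ωB97M-V/def2-TZVP gives this step a barrier of 16.9 kcal/mol and a reaction energy of -28.6 kcal/mol.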